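`[CH:1]#[N+:7][NH-:4].CC(=O)O[CH:5]=[CH2:8]`

C1-C5 and N4-C8 are the bonds to be made, and none has to break, in `[CH:1]#[N+:7][NH-:4].CC(=O)O[CH:5]=[CH2:8]>>CC(=O)O[C@@H:5]1[CH:1]=[N:7][NH:4][CH2:8]1`.

The step drawn here, read from left to right, is a 1,3-dipolar cycloaddition of a nitrile imine to an alkene.

What does the first molecule, `[CH:1]#[N+:7][NH-:4]`, bring to the step? It is a chain of three atoms: C1, N7 and N4. C1 carries one hydrogen and is joined to N7 by a triple bond. N7 carries the formal positive charge and is joined to N4 by a single bond. N4 carries one hydrogen and the formal negative charge. Beyond these two hydrogens, the chain bears no substituent.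

And the second molecule, `CC(=O)O[CH:5]=[CH2:8]`? It is vinyl acetate, with C5 and C8 joined by a double bond. C5 carries one hydrogen and the oxygen of the acetoxy group. C8 is a methylene end with two hydrogens. The methyl and carbonyl parts of the acetoxy group carry no labels, and no bond of theirs changes.

Which end of the chain joins which end of the alkene? C1 bonds to C5, the carbon that bears the acetoxy group. N4 bonds to the methylene end, C8.

What becomes of the bonds already present? C1-N7 drops from a triple to a double bond, and C5-C8 drops to a single bond. N7-N4 is drawn as a single bond on both sides of the arrow.

What is new in the product, `CC(=O)O[C@@H:5]1[CH:1]=[N:7][NH:4][CH2:8]1`? It has a ring of five atoms, closed by the two new bonds, with C1-N7 as the double bond of the ring. The formal charges on N7 and N4 are gone, and N4 keeps its hydrogen. C5, with its hydrogen and acetoxy group, is drawn as a stereocentre.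

In this class two molecules meet at the saddle point; level, geometries and harmonic frequencies: B3LYP-D3(BJ)/def2-SVP; ideal gases, 298.15 K, 1 atm each; barriers count from the separated molecules. Added here are the changes in zero-point energy and thermal enthalpy and the entropy term, which is minus the temperature times the change in entropy. The barrier goes from 6.7 kcal/mol in electronic energy to 20.1 kcal/mol in free energy: by +13.4 kcal/mol. By itself the entropy term is +12.7 kcal/mol: two molecules that moved freely are one unit at the saddle point, and that motion is now vibration. 176 reactions of the class are counted: their median correction is +13.2 kcal/mol, and four of five run from +12.5 kcal/mol to +14.3 kcal/mol; here it lies inside that range. Among these reactions a correction of +13.2 kcal/mol brought the electronic barrier to the one in free energy, within a margin of 1.1 kcal/mol, in at least four cases in five. Here: 19.9 kcal/mol by the sum, 20.1 kcal/mol by the calculation: 0.2 kcal/mol apart, inside the margin.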